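The forecaster pictured `C1CC1[N+:8](=[CH2:5])[O-:9].Fc1c(F)c(F)c([C:7]#[CH:6])c(F)c1F>>Fc1c(F)c(F)c([C:7]2=[CH:6][O:9][N:8](C3CC3)[CH2:5]2)c(F)c1F` as one kinetic step that forms two bonds at once. As drawn, from left to right, this step is a 1,3-dipolar cycloaddition of a nitrone to an alkyne. Partner A is `[CH2:5]=[N+:8]([O-:9])C1CC1`, which bears C5, N8 and O9, and partner B is `[CH:6]#[C:7]c1c(F)c(F)c(F)c(F)c1F`, which bears C6 and C7. Read from the drawing, C5 is a methylene end and N8 carries the cyclopropyl group. C6 carries a hydrogen and C7 carries the pentafluorophenyl ring. In the product C5 is bonded to C7 and O9 to C6, so a ring of five atoms closes, with C5, N8, O9, C6 and C7 as its members, and C6 and C7 end joined by a double bond, while C5-N8 drops from a double to a single bond.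

How high should the barrier be? The forecaster reasoned that the cost would lie in bending the linear alkyne and the planar nitrone toward the ring. It argued that the pentafluorophenyl ring would leave the alkyne short of electrons, so the filled orbital of the nitrone should meet the empty orbital of the alkyne. The forecaster judged that empty orbital to be largest on C6 and mistook C5 for the nucleophilic end, which in a nitrone is the oxygen, so it thought the natural pairing would send C5 to C6. It reasoned that joining C5 to C7 would, on that mistaken premise, be the less favoured choice and would also press C5 against the substituted end of the alkyne. The forecaster expected that pairing and the price of uniting two molecules to weigh on the barrier.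

How long should the forming bonds be at the saddle point? The forecaster reasoned, from the same mistaken premise, that imperfect orbital matching would leave them fairly balanced. It expected O9-C6 to be slightly the shorter of the two, since the terminal carbon C6 should be easier to approach.

And what should the saddle point look like? From those lengths the forecaster inferred a transition state roughly midway along the path.

What does the calculation make of the path? The path has a single stage. Unless something else is named, an energy here is a free energy (low modes after Grimme, 1 atm) at M06-2X/def2-TZVP on geometries from B3LYP-D3(BJ)/def2-SVP in the gas phase and a barrier is counted from the separated molecules. Keeping the structures of the saddle point and of the minima on both sides as B3LYP-D3(BJ)/def2-SVP gave them, the barrier in free energy (low modes after Grimme, 1 atm) above the separated molecules in the gas phase is 21.6 kcal/mol at B3LYP-D3(BJ)/def2-SVP, 26.1 kcal/mol at B3LYP-D3(BJ)/def2-TZVP, 25.4 kcal/mol at M06-2X/6-311+G(d,p), 24.1 kcal/mol at PBE0-D3(BJ)/def2-TZVP and 27.3 kcal/mol at M06-2X/def2-TZVP. The blind forecast of 24.5 kcal/mol for the barrier in free energy (low modes after Grimme, 1 atm) above the separated molecules at M06-2X/def2-TZVP//B3LYP-D3(BJ)/def2-SVP in the gas phase proved 2.8 kcal/mol too low.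

How do the two sides of the step compare? The calculation arrives at a reaction energy that comes to -33.2 kcal/mol in free energy (low modes after Grimme, 1 atm) between the separate, relaxed molecules of the two sides at M06-2X/def2-TZVP//B3LYP-D3(BJ)/def2-SVP in the gas phase.

Now the geometry of the saddle point. The optimised structure has a C5-C7 distance of 2.26 Å at the transition state. The forecast of 2.24 Å for C5-C7 proved 0.02 Å too short, which counts as a hit. The same structure has an O9-C6 distance of 1.99 Å. The forecast of 2.16 Å for O9-C6 proved 0.17 Å too long. The finished ring has a C5-C7 distance of 1.52 Å at the product end of the path and an O9-C6 distance of 1.34 Å.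

Which way does charge move between the partners? By bond order is meant the Wiberg bond order in the IAO basis, by charge the IAO charge, at B3LYP-D3(BJ)/def2-SVP. Between their frontier orbitals, the gap from the HOMO of partner B to the LUMO of partner A at B3LYP-D3(BJ)/def2-SVP, 6.4 eV, is larger than the gap from the HOMO of partner A to the LUMO of partner B at B3LYP-D3(BJ)/def2-SVP, 4.3 eV. Partner A has given up 0.10 e of charge at the transition state, and partner B has taken up 0.10 e of charge at the transition state.

How far have the bonds come at the saddle point? The forming bonds appear as C5-C7 with a bond order of 0.31 at the transition state and O9-C6 with a bond order of 0.38. The reacting atoms also show C5-N8 with a bond order of 1.42, C7-C6 with a bond order of 2.40 and N8-O9 with a bond order of 1.21. Along the path O9-C6 and C5-C7 change together. At the transition state, O9-C6 and C5-C7 are about equally far along. On average the two forming bonds stand at 32% of their change in bond order at the transition state. The blind forecast that the transition state would be central does not hold: this is an early transition state.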